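`C=[C:6]([N:4]=[O:5])/[C:8](N)=[CH:7]\O`

Let us put the single change on the board: the group on C7 is a hydroxy group in `C=[C:6]([N:4]=[O:5])/[C:8](N)=[CH:7]\O` and an amino group in `C=[C:6]([N:4]=[O:5])/[C:8](N)=[CH:7]\N`. Everything else in the two drawings is alike: the nitroso group N4-O5 on C6, the terminal methylene on C6, the amino group on C8.

We write out what has to happen, using the hydroxy member as the template: `C=[C:6]([N:4]=[O:5])/[C:8](N)=[CH:7]\O>>C=[C:6]1[N+:4]([O-:5])=[C:8](N)[C@H:7]1O`. C8-N4 forms, C6-C7 forms, and the bond between C6 and C8 breaks. The product is a four-membered ring in which N4 carries a formal positive charge and O5 a formal negative one. The varied group therefore sits directly on a reacting atom, C7, the carbon that takes up the new bond to C6.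

That leaves us with questions. How high is the barrier in each member? How far has the bond at C7 come at the transition state, compared with the other two? What charge sits on C7 there? Where does the step end in energy?

We begin with the energies, and for these the level is ωB97M-V/def2-TZVP//B3LYP-D3(BJ)/def2-SVP in the gas phase and the energies are given in electronic energy, unless something else is named; a barrier is counted from the minimum at the reactant end of the path. For the pair, going from the amino member to the hydroxy member raises the barrier in electronic energy above the minimum at the reactant end of the path at ωB97M-V/def2-TZVP//B3LYP-D3(BJ)/def2-SVP in the gas phase by 4.2 kcal/mol, from 66.5 kcal/mol to 70.7 kcal/mol.

Now we look at each transition state in turn, and we note that bond orders are Wiberg bond orders in the IAO basis and charges are IAO charges, at B3LYP-D3(BJ)/def2-SVP. The substituent stands on C7. The bond to ask about at the outset is C6-C7, set against the other new bond. In the calculation, C8-N4 is further along than C6-C7 at the transition state of the hydroxy member, and at the transition state of the amino member, C8-N4 is further along than C6-C7.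

Next we set C6-C7 beside the breaking bond. For the hydroxy compound, C8-C6 and C6-C7 are about equally far along at the transition state of the hydroxy member. For the amino compound, C6-C8 and C6-C7 are about equally far along at the transition state of the amino member.

That leaves the pairing of C8-N4 with the breaking bond. We find that C8-N4 is further along than C8-C6 at the transition state of the hydroxy member, and likewise C8-N4 is further along than C6-C8 at the transition state of the amino member.

Where along the path do these saddle points lie? By the computed bond orders, the transition state is central in both members.

What about the charge on the carbon that carries the varied group? Here the charge on C7 at the transition state of the hydroxy member, 0.11 e, is more positive than that at the transition state of the amino member, 0.01 e.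

For the remaining descriptors, the two members are about the same in the mean share of their change in bond order that the three forming and breaking bonds have made, the charge on N4, the charge on C8, the charge on C6 and the synchronicity, all at the transition state.

The final question on the board is where the step ends, and the computed answer is that the reaction energy in electronic energy between the minima at the two ends of the path at ωB97M-V/def2-TZVP//B3LYP-D3(BJ)/def2-SVP in the gas phase for the amino member, -6.6 kcal/mol, and that for the hydroxy member, -6.8 kcal/mol, are about the same.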